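Look at the drawing with me, and start with what sits on the reacting atoms: `CC[C:8]([CH:3]=[CH2:1])=[CH2:2].c1coc(C[CH:7]=[O:5])c1>>CC[C:8]1=[CH:3][CH2:1][O:5][C@@H:7](Cc2ccco2)[CH2:2]1`. In the first molecule, C8 carries the ethyl group. C2 is a bare methylene end, double-bonded to C8. C3 holds one hydrogen, stands next to C8 and leads on to the methylene end C1. What about the second molecule? C7 is an aldehyde carbon, double-bonded to O5, and a methylene group links C7 to a furan ring.

Which bonds must change? Compare the two sides of the drawing. C2-C7 forms, and C1-O5 forms. C8-C3 rises to a double bond. C2-C8 drops to a single bond, C3-C1 drops to a single bond, and C7-O5 drops to a single bond. As drawn, from left to right, this step is a hetero-Diels-Alder reaction of a diene with a heterodienophile.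

At the saddle point the reacting atoms form a ring of six atoms, and the shape is endo. That saddle point and the minima on both sides were optimised at B3LYP-D3(BJ)/def2-SVP, in the gas phase. Each of the other levels you will meet is a single point on those geometries. So two questions stand open. How high is the barrier at the level of the geometry? And how far does the number differ from level to level?

Unless the sentence names something else, read every energy as electronic energy at B3LYP-D3(BJ)/def2-SVP in the gas phase and every barrier as measured from the separated molecules. The calculation finds a barrier of 16.7 kcal/mol above the separated molecules, in electronic energy at B3LYP-D3(BJ)/def2-SVP in the gas phase. Beside that barrier stands a reaction energy of -29.3 kcal/mol between the separate, relaxed molecules of the two sides, in electronic energy at B3LYP-D3(BJ)/def2-SVP in the gas phase.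

Where do you go next? Start with B3LYP/def2-SVP, on the same basis set. Here you get a barrier of 25.3 kcal/mol above the separated molecules, in electronic energy at B3LYP/def2-SVP//B3LYP-D3(BJ)/def2-SVP in the gas phase. For the step as a whole, you find a reaction energy of -23.2 kcal/mol between the separate, relaxed molecules of the two sides, in electronic energy at B3LYP/def2-SVP//B3LYP-D3(BJ)/def2-SVP in the gas phase. Now the shift: set against B3LYP-D3(BJ)/def2-SVP, B3LYP/def2-SVP//B3LYP-D3(BJ)/def2-SVP raises the barrier, counted from the separated molecules, by 8.6 kcal/mol; both barriers are in electronic energy in the gas phase.

Keep the basis set and take PBE0-D3(BJ)/def2-SVP. What does this level make of the same saddle point? You read off a barrier of 15.1 kcal/mol above the separated molecules, in electronic energy at PBE0-D3(BJ)/def2-SVP//B3LYP-D3(BJ)/def2-SVP in the gas phase. With it comes a reaction energy of -37.9 kcal/mol between the separate, relaxed molecules of the two sides, in electronic energy at PBE0-D3(BJ)/def2-SVP//B3LYP-D3(BJ)/def2-SVP in the gas phase. Set against B3LYP-D3(BJ)/def2-SVP, PBE0-D3(BJ)/def2-SVP//B3LYP-D3(BJ)/def2-SVP lowers the barrier, counted from the separated molecules, by 1.6 kcal/mol; both barriers are in electronic energy in the gas phase.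

The basis set stays once more for ωB97X-D/def2-SVP. On those geometries you now have a barrier of 20.1 kcal/mol above the separated molecules, in electronic energy at ωB97X-D/def2-SVP//B3LYP-D3(BJ)/def2-SVP in the gas phase. The two sides of the step stand at a reaction energy of -35.1 kcal/mol between the separate, relaxed molecules of the two sides, in electronic energy at ωB97X-D/def2-SVP//B3LYP-D3(BJ)/def2-SVP in the gas phase. Set against B3LYP-D3(BJ)/def2-SVP, ωB97X-D/def2-SVP//B3LYP-D3(BJ)/def2-SVP raises the barrier, counted from the separated molecules, by 3.4 kcal/mol; both barriers are in electronic energy in the gas phase.

And on another basis set? That brings you to M06-2X/6-31G(d). The calculation here has a barrier of 19.6 kcal/mol above the separated molecules, in electronic energy at M06-2X/6-31G(d)//B3LYP-D3(BJ)/def2-SVP in the gas phase. Next to it you have a reaction energy of -35.4 kcal/mol between the separate, relaxed molecules of the two sides, in electronic energy at M06-2X/6-31G(d)//B3LYP-D3(BJ)/def2-SVP in the gas phase. Set against B3LYP-D3(BJ)/def2-SVP, M06-2X/6-31G(d)//B3LYP-D3(BJ)/def2-SVP raises the barrier, counted from the separated molecules, by 2.9 kcal/mol; both barriers are in electronic energy in the gas phase.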